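Note to self, start from the drawing and the groups on or next to the reacting atoms: `Cl[C:3]#[N+:8][N-:5]c1ccccc1.O=C[CH:4]=[CH2:9]>>O=C[C@@H:4]1[N:5](c2ccccc2)[N:8]=[C:3](Cl)[CH2:9]1`. As drawn, from left to right, this step is a 1,3-dipolar cycloaddition of a nitrile imine to an alkene.

In the nitrile imine, C3 carries chlorine, and its link to N8 is drawn as a triple bond. N8 carries the formal plus charge and bears no group of its own. N5 carries the formal minus charge and a phenyl group, and a single bond joins it to N8. The reacting ends of this partner are therefore C3 and N5, with N8 between them.

The alkene is a chain of three carbons capped by an aldehyde. C4 bears one hydrogen and the formyl group, and C9 is the methylene end with its two hydrogens. The formyl group is drawn unchanged on both sides of the arrow, carbon-oxygen double bond included.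

Two bonds form. C3-C9 joins the chlorine-bearing carbon to the methylene end, and N5-C4 joins the phenyl-bearing nitrogen to the formyl-bearing carbon. C9-C4 drops to a single bond.

The product holds a new five-membered ring of two nitrogens and three carbons, with a carbon-nitrogen double bond in place of the drawn triple bond and no formal charges left. In that ring, C3 bears chlorine, N5 bears phenyl, C4 bears the formyl group and one hydrogen, and C9 is a methylene. C4 is drawn as a stereocentre.

Both barriers are electronic energies in the gas phase, counted from the complex of the two partners, on geometries from B3LYP-D3(BJ)/def2-SVP. The barriers here count from the complex to which the two molecules first bind: at B3LYP-D3(BJ)/def2-SVP it lies 7.4 kcal/mol below them, and from them the barrier would read -5.9 kcal/mol, a negative number. One caution: in a basis of this size each partner borrows the other's basis functions once the two are close, which lowers the complex and the transition state by a few kcal/mol against the separated molecules (basis-set superposition). This step's barrier reads 1.5 kcal/mol at B3LYP-D3(BJ)/def2-SVP and 4.0 kcal/mol at ωB97M-V/def2-TZVP, a move by +2.5 kcal/mol. Over 285 steps of the class, computed alike, that change has a median of +1.8 kcal/mol; its middle eight tenths run from +0.5 kcal/mol to +3.1 kcal/mol: this step lies inside that span. A next step of this class computed alike: its barrier at B3LYP-D3(BJ)/def2-SVP plus the class's median, give or take 1.3 kcal/mol, is what to expect at ωB97M-V/def2-TZVP: it held in eight of ten or more of these steps. For this step the sum is 3.3 kcal/mol and the barrier at ωB97M-V/def2-TZVP 4.0 kcal/mol: 0.7 kcal/mol apart, within the allowance; without the median added the miss is 2.5 kcal/mol; this step is one of the 285 steps counted.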